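How high is the barrier of the step `C[Si](C)(C)C[N+:7]([CH-:3][C:9](C)=[CH2:6])=[CH2:2]>>C[Si](C)(C)C[N:7]1[CH:3]=[C:9](C)[CH2:6][CH2:2]1`, how far does that figure depend on the calculation behind it, and what allowance does a next step of the same class need?

N7 carries a trimethylsilylmethyl group and the formal positive charge, and it stands between two carbons: C2, a methylene end joined to N7 by a double bond, and C3, which bears one hydrogen and the formal negative charge. C3 is attached to C9, which carries a methyl group and is double-bonded to C6, a second methylene end.

The step drawn here, read from left to right, is a 1,5-electrocyclisation of a C-vinyl azomethine ylide.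

The two methylene ends, C2 and C6, are the termini of the five-atom chain C2, N7, C3, C9, C6. C2-C6 forms, and this new bond closes a five-membered ring. C3-C9 rises to a double bond, with the hydrogen on C3 and the methyl group on C9. N7-C2 drops to a single bond, and C9-C6 drops to a single bond. The product `C[C:9]1=[CH:3][N:7](C[Si](C)(C)C)[CH2:2][CH2:6]1` bears no formal charge, and N7 now has three single bonds.

Electronic energies in the gas phase, barriers from the reactant at its lowest located minimum; both levels on geometries from B3LYP-D3(BJ)/def2-SVP.

The barrier of this step: 12.0 kcal/mol at M06-2X/def2-TZVP; 10.6 kcal/mol at ωB97M-V/def2-TZVP; the move, -1.4 kcal/mol.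

For that change the class's median is -1.6 kcal/mol over 102 steps computed alike; eight of ten lie between -2.4 kcal/mol and -1.2 kcal/mol; this step lies inside that span.

The barrier at ωB97M-V/def2-TZVP of a next step computed alike is estimated by its barrier at M06-2X/def2-TZVP with the class's median added, give or take 0.8 kcal/mol: of the steps counted, eight of ten or more bear that out.

This step itself: 12.0 kcal/mol at M06-2X/def2-TZVP against 10.6 kcal/mol at ωB97M-V/def2-TZVP, 1.4 kcal/mol apart; with the median added 10.4 kcal/mol, 0.2 kcal/mol apart: within the allowance.

This step belongs to the 102 steps counted.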